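Look at the drawing first: `C/[N+:7]([CH2-:1])=[CH:6]/C.C[C:8]#[C:5]C(F)(F)F>>C[N:7]1[CH2:1][C:5](C(F)(F)F)=[C:8](C)[C@@H:6]1C`. One partner is `[CH2-:1]/[N+:7](C)=[CH:6]\C`, with an unsubstituted methylene end at C1, a methyl group on N7 and a methyl group on C6. The other is the alkyne `C[C:8]#[C:5]C(F)(F)F`, with a methyl group on C8 and a trifluoromethyl group on C5. C1-C5 and C6-C8 form, C6-N7 drops to a single bond, C5-C8 drops to a double bond, and a ring of five atoms closes. The second member is the same reaction with the alkyne `C[C:8]#[C:5]CO`, where a hydroxymethyl group takes the place of the trifluoromethyl group on C5. The one change sits directly on C5, an atom that gains a bond.

The forecaster pictured the dipole as a strong giver of electrons into the empty orbital of the alkyne. The forecaster expected a hydroxymethyl group to leave the triple bond much like that of a plain dialkyl alkyne, a poor partner for such a dipole. A trifluoromethyl group on C5 should pull the empty orbital down in energy and make C5 and C8 electrophilic. The forecaster concluded that the trifluoromethyl member would have the lower barrier by a clear margin.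

Unless something else is named, an energy here is an electronic energy at ωB97M-V/def2-TZVP on geometries from B3LYP-D3(BJ)/def2-SVP in the gas phase and a barrier is counted from the separated molecules. On the barriers, the blind forecast that the trifluoromethyl member would have the lower barrier holds: the barrier in electronic energy above the separated molecules at ωB97M-V/def2-TZVP//B3LYP-D3(BJ)/def2-SVP in the gas phase for the trifluoromethyl member, -3.1 kcal/mol, is lower than that for the hydroxymethyl member, 2.0 kcal/mol. The blind forecast of 3.0 kcal/mol for the gap by which the trifluoromethyl member would lie below the other, both barriers taken in electronic energy above the separated molecules at ωB97M-V/def2-TZVP//B3LYP-D3(BJ)/def2-SVP in the gas phase, came out 2.1 kcal/mol too small. From one member to the other, the barrier in electronic energy above the separated molecules at ωB97M-V/def2-TZVP//B3LYP-D3(BJ)/def2-SVP in the gas phase of the hydroxymethyl member lies 5.1 kcal/mol above that of the trifluoromethyl member.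

Now to the transition state of each member. The bond orders are of Wiberg's kind, in the IAO basis, at B3LYP-D3(BJ)/def2-SVP. The group sits on C5, and the bond to ask about is C1-C5. Here, the share of its change in bond order that C1-C5 has made at the transition state of the trifluoromethyl member, 15%, is smaller than that at the transition state of the hydroxymethyl member, 21%. The partner bond, at the carbon with the methyl group, is C6-C8, and the share of its change in bond order that C6-C8 has made at the transition state of the trifluoromethyl member, 15%, is smaller than that at the transition state of the hydroxymethyl member, 21%. Taking the pair, the mean share of their change in bond order that the two forming bonds have made at the transition state of the hydroxymethyl member, 21%, is larger than that at the transition state of the trifluoromethyl member, 15%. The transition state is early in both members.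

Within each member, the two new bonds can be set against each other. For the first, C1-C5 and C6-C8 are about equally far along at the transition state of the trifluoromethyl member. For the second, at the transition state of the hydroxymethyl member, C6-C8 and C1-C5 are about equally far along. The synchronicity at the transition state of the trifluoromethyl member, 1.00, and that at the transition state of the hydroxymethyl member, 1.00, are about the same.

The step ends at the ring products `CC1=C(C(F)(F)F)CN(C)[C@H]1C` and `CC1=C(CO)CN(C)[C@@H]1C`, and the reaction energy in electronic energy between the separate, relaxed molecules of the two sides at ωB97M-V/def2-TZVP//B3LYP-D3(BJ)/def2-SVP in the gas phase for the trifluoromethyl member, -89.6 kcal/mol, is lower than that for the hydroxymethyl member, -85.1 kcal/mol. Finally, the barrier in electronic energy above the separated molecules at B3LYP-D3(BJ)/def2-SVP in the gas phase for the trifluoromethyl member, -6.0 kcal/mol, is lower than that for the hydroxymethyl member, -0.7 kcal/mol.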